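What has to change in `C[CH:5]=[C:2]=O.FC(F)C[CH:6]=[O:7]>>C[C@@H:5]1[C:2](=O)[O:7][C@@H:6]1CC(F)F`, and how high is the barrier of this step?

Two bonds have to be made, C5-C6 and C2-O7, and two double bonds have to give way: C5-C2 drops to a single bond, and C6-O7 drops to a single bond.

As drawn, from left to right, this step is a [2+2] cycloaddition of a ketene with a carbonyl compound to a beta-lactone.

Take the two molecules in turn. In the ketene, C5 carries a methyl group and one hydrogen and is double-bonded to C2. C2 is the middle carbon of the ketene: it has a double bond to C5 on one side, a double bond to its own oxygen on the other, and no hydrogen. The second molecule is an aldehyde. Its carbonyl carbon, C6, bears one hydrogen and a methylene group, and that methylene leads on to a carbon with two fluorines and one hydrogen. O7 is the carbonyl oxygen, bonded to C6 alone.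

Each molecule brings two reacting atoms: C5 and C2 from the ketene, C6 and O7 from the aldehyde. C5 pairs with C6, carbon to carbon, and C2 pairs with O7, carbon to oxygen. The oxygen on C2 stays double-bonded to it across the step.

What is new in the product is a four-membered ring of C5, C6, O7 and C2, with an ester group inside it at C2 and O7. C5 and C6 are each drawn with a defined configuration.

Electronic energies in the gas phase, barriers from the separated molecules; both levels on geometries from B3LYP-D3(BJ)/def2-SVP.

This step's barrier is 24.0 kcal/mol at M06-2X/def2-TZVP and 23.0 kcal/mol at ωB97M-V/def2-TZVP: it moves by -1.0 kcal/mol.

Eight of ten of the 357 steps of its class computed alike show a move between -1.3 kcal/mol and 0.0 kcal/mol, with a median of -0.9 kcal/mol: this step lies inside that span.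

For a next step of this class computed alike: add the class's median to the barrier at M06-2X/def2-TZVP and allow for 0.9 kcal/mol: so near the sum came to the barrier at ωB97M-V/def2-TZVP in eight of ten or more of these steps.

Held against this step: the sum, 23.1 kcal/mol, lies 0.1 kcal/mol from the barrier at ωB97M-V/def2-TZVP, 23.0 kcal/mol: inside the allowance.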